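What does the step `Cl[C:2]#[N+:9][O-:1].COC(=O)[C:5]#[C:7]C(C)(C)C>>COC(=O)[c:5]1[c:2](Cl)[n:9][o:1][c:7]1C(C)(C)C` make of its two molecules, and where does this step stand in its class? On the left, `Cl[C:2]#[N+:9][O-:1]` carries a chlorine atom on C2, and `COC(=O)[C:5]#[C:7]C(C)(C)C` carries a methyl ester group on C5 and a tert-butyl group on C7; on the right stands `COC(=O)[c:5]1[c:2](Cl)[n:9][o:1][c:7]1C(C)(C)C`. As drawn, from left to right, this step is a 1,3-dipolar cycloaddition of a nitrile oxide to an alkyne. The nitrile oxide is a chain of four atoms, chlorine, C2, N9 and O1, with a triple bond C2-N9, a formal positive charge on N9 and a formal negative charge on O1. The alkyne has its triple bond between C5 and C7, and neither of these two carbons bears a hydrogen. The product is a ring of five atoms, running O1, N9, C2, C5, C7 and back to O1, and N9 and O1 carry no formal charge in it. Two bonds form: C2-C5 joins the carbon bearing chlorine to the carbon bearing the ester group, and O1-C7 joins the oxygen to the carbon bearing the tert-butyl group. The product has no triple bond: C2 and N9 are ring neighbours, as are C5 and C7. Reaction energies are differences between the separate, relaxed molecules of the two sides; both levels are run on one set of geometries, from B3LYP-D3(BJ)/def2-SVP; all energies are electronic energies in the gas phase. This step's reaction energy is -94.8 kcal/mol at B3LYP-D3(BJ)/def2-SVP and -98.0 kcal/mol at ωB97M-V/def2-TZVP, a shift of -3.2 kcal/mol. Among the 231 steps counted for this class, the median shift is -3.5 kcal/mol and eight of ten fall between -4.5 kcal/mol and -2.6 kcal/mol; this step is among those counted and lies inside that span. On a further step of the class, the class's rule gives that step's reaction energy at ωB97M-V/def2-TZVP as the one at B3LYP-D3(BJ)/def2-SVP less 3.5 kcal/mol, allowing 1.0 kcal/mol, that span's farthest reach from its median; what the margin covers is the shift's spread among the counted steps, not the error of either level. On this step: -94.8 kcal/mol less 3.5 kcal/mol gives -98.3 kcal/mol; at ωB97M-V/def2-TZVP the calculation gives -98.0 kcal/mol, 0.3 kcal/mol away, inside the margin.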